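`C[C:7](=[O:3])[CH2:2][C:8]#N`

Four atoms make up the ring at the saddle point: C7, O3, C8 and C2. Reading it off the drawn reaction, `C[C:7](=[O:3])[CH2:2][C:8]#N>>C[C:7]([O:3][C:8]#N)=[CH2:2]`. In the reactant `C[C:7](=[O:3])[CH2:2][C:8]#N`, the carbonyl carbon C7 carries a methyl group, the oxygen O3 and the methylene carbon C2. C2 in turn holds the cyano carbon C8. In the product `C=C(C)OC#N`, the cyano group sits on oxygen.

So the bookkeeping goes like this. O3-C8 forms. C2-C8 breaks. C7-C2 rises to a double bond. C7-O3 drops to a single bond. The cyano group as a whole moves from C2 to O3, and C7 is the atom that stays bonded to both ends of the shift. Nothing outside these four atoms changes its bonding: the methyl group and the nitrogen of the cyano group are spectators as drawn.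

The saddle point and the minima on both sides were optimised at B3LYP-D3(BJ)/def2-SVP. Every other level below is a single point on those geometries.

The open questions for these notes. How high is the barrier for this cyano shift? How much does the number depend on which level it is quoted at? What does the dispersion term alone do to it? And where does the product end of the path lie relative to the reactant end?

Convention for these notes: what follows is electronic energy at B3LYP-D3(BJ)/def2-SVP in the gas phase wherever nothing else is named, with each barrier counted from the minimum at the reactant end of the path.

Shifts come ahead of the absolute values. For the dispersion term, at B3LYP-D3(BJ)/def2-SVP, in electronic energy, the D3(BJ) dispersion term moves the barrier, counted from the minimum at the reactant end of the path, by 0.3 kcal/mol, which counts as about the same. Next level in line: going from B3LYP-D3(BJ)/def2-SVP to M06-2X/def2-TZVP//B3LYP-D3(BJ)/def2-SVP, in electronic energy in the gas phase, raises the barrier, counted from the minimum at the reactant end of the path, by 1.9 kcal/mol. For the remaining level, going from B3LYP-D3(BJ)/def2-SVP to ωB97M-V/def2-TZVP//B3LYP-D3(BJ)/def2-SVP, in electronic energy in the gas phase, raises the barrier, counted from the minimum at the reactant end of the path, by 1.2 kcal/mol.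

Now the barriers themselves: on the geometries optimised at B3LYP-D3(BJ)/def2-SVP, the saddle point's and those of the minima on both sides, the barrier in electronic energy above the minimum at the reactant end of the path in the gas phase comes to 84.0 kcal/mol at B3LYP-D3(BJ)/def2-SVP, 83.7 kcal/mol at B3LYP/def2-SVP, 85.9 kcal/mol at M06-2X/def2-TZVP and 85.2 kcal/mol at ωB97M-V/def2-TZVP.

Reaction energies get their own paragraph, same order of levels. The geometry's own level has a 25.1 kcal/mol reaction energy in electronic energy between the minima at the two ends of the path at B3LYP-D3(BJ)/def2-SVP in the gas phase. With the dispersion term left out the calculation gives a 25.1 kcal/mol reaction energy in electronic energy between the minima at the two ends of the path at B3LYP/def2-SVP//B3LYP-D3(BJ)/def2-SVP in the gas phase. Then comes a 23.6 kcal/mol reaction energy in electronic energy between the minima at the two ends of the path at M06-2X/def2-TZVP//B3LYP-D3(BJ)/def2-SVP in the gas phase. The final entry is a 26.4 kcal/mol reaction energy in electronic energy between the minima at the two ends of the path at ωB97M-V/def2-TZVP//B3LYP-D3(BJ)/def2-SVP in the gas phase.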